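How high is the barrier for this step, and where do the moving protons stand at the saddle point?

The forecaster reasoned from the structures alone, and it thought first of the pyridone as a catalyst with two working ends. Here is the step as drawn: `CCC[N@H+:4](C[C@@H](O)COc1c(OC)ccc2c1CO[C@@H](C)C2=O)[C@:9](Oc1ccccc1)(OC(C)(C)C)[O-:11].c1[c:3](=[O:5])[nH:8]ccc1>>O(C[C@H](O)C[N:4]([C@@:9]([OH:11])(OC(C)(C)C)Oc1ccccc1)CCC)c1c2c(C(=O)[C@H](C)OC2)ccc1OC.c1ccc[c:3]([n:8]1)[OH:5]`. In kind, the step is a proton relay by way of 2-pyridone that turns a zwitterionic tetrahedral adduct into the neutral form.

Let us read the drawing slowly, before any number. On the left of the arrow, N4 carries H4 and a positive charge, and O11 on C9 carries a negative charge. C9 also bears a phenoxy group and a tert-butoxy group. The pyridone brings H8 on N8 and O5 on C3. On the right, O11-H8 and H4-O5 form, while N4-H4 and N8-H8 break.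

Now follow the forecaster's reasoning. The forecaster reasoned that a charge-separated reactant would be poorly stabilised in the gas phase. It expected the bare alkoxide at O11 to be very basic and the ring proton of the pyridone to be fairly acidic. The forecaster thought H8 should therefore go easily to O11. The forecaster judged that neutralising the charges should make the step strongly downhill. It expected the barrier to pay mainly for reorganising the contacts between the partners. For the transition state, the forecaster pictured H8 mostly on O11, with a forming bond only slightly longer than a normal hydroxyl bond. It expected H4 to remain mainly on N4. Its contact with O5 should be tightened by growing negative charge on the pyridone oxygen.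

Now for the calculation, one item at a time. The origin of both energies and geometries is OrbMol v2, which is a neural network potential. Gas-phase electronic energy is meant, measured from the starting minimum; in that minimum the molecules form one complex.

For the energy of the whole step, the calculation shows a reaction energy of 1.9 kcal/mol between the minima at either end, with the products together as one complex. At this level, from complex to complex, the step is slightly uphill, so the guess that it would be strongly downhill did not hold. The climb to the saddle point comes out as a barrier of 7.7 kcal/mol. The blind forecast of 3.0 kcal/mol for the barrier was 4.7 kcal/mol too low. Just one starting arrangement and conformer of the partners was followed.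

Next we look at the bonds themselves. Bond orders are Wiberg's, by GFN2-xTB.

Take H8 on its own. The reactant side has an N8-H8 separation of 1.04 Å at the reactant end, and the saddle point has an N8-H8 length of 1.48 Å at the saddle point. On the oxygen side, the product has O11-H8 at 1.00 Å at the path's product end, and the saddle point has O11-H8 at 1.08 Å at the saddle. The forecast of 1.12 Å for O11-H8 ended up 0.04 Å too long. The bond orders around this proton are an N8-H8 bond order of 0.24 and an O11-H8 bond order of 0.62.

Two carbon-oxygen bonds belong in this picture as well. The optimised structure shows a C9-O11 bond order of 1.10 and an O5-C3 bond order of 1.34.

Now take H4. Its bond orders at the saddle point are an N4-H4 bond order of 0.59 and an H4-O5 bond order of 0.29. On the nitrogen side, the reactant has N4-H4 of length 1.05 Å in the path's first minimum, and the saddle point has N4-H4 of length 1.16 Å at the saddle. Set beside the other breaking bond, N4-H4 in the transition structure, 1.16 Å, is shorter than N8-H8, 1.48 Å. On the oxygen side, the product has H4-O5 at 1.00 Å at the product end of the path, and the saddle point has H4-O5 of length 1.37 Å at the transition state. The forecast of 1.45 Å for H4-O5 came out 0.08 Å too long. The potential imitates ωB97M-V in def2-TZVPD. A shift fitted to DFT on related steps lowered the energy of the saddle point by three tenths of a kcal/mol. Zero-point energy is left out of the electronic energies, while a hydrogen moves in this step.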